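Take a look at the two reactants as drawn, `O=[S:7]1(=O)[CH2:8][CH:6]=[CH:2][C@@H:5]1c1cccc(F)c1` and `O=[S:7]1(=O)[CH2:8][CH:6]=[CH:2][C@@H:5]1C1CC1`. What do you see? Both are five-membered rings with a sulfonyl group in them. C5 stands right beside the sulfur S7, and on C5 you find a 3-fluorophenyl group in one member and a cyclopropyl group in the other. C8, on the other side of S7, is a bare methylene, and C6 and C2 carry the ring double bond.

Where does the change sit relative to the reacting atoms? Right on one of them. C5-S7 breaks and C8-S7 breaks, sulfur dioxide leaves, and a cis diene remains. C2-C5 gains double-bond character, C8-C6 gains double-bond character, and C6-C2 drops to a single bond. So the varied group stands on a carbon that gives up its bond to sulfur.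

What would you expect from the structures alone? One would expect C5 to take on trigonal character on the way to the transition state. The forecaster reasoned that a group able to conjugate with the emerging diene should lower the barrier. It expected the aryl ring to do this well and the cyclopropyl ring to do it more weakly. The forecaster thought that the flat ring would start to feel C6 and would give back part of that gain. The forecaster concluded that the 3-fluorophenyl member would have the lower barrier, and it guessed a size for the gap.

Energies are given in electronic energy at ωB97M-V/def2-TZVP//B3LYP-D3(BJ)/def2-SVP in the gas phase, unless something else is named, and a barrier is counted from the reactant at its lowest located minimum. On the ranking of the two members, the blind forecast that the 3-fluorophenyl member would have the lower barrier holds: the barrier in electronic energy above the reactant at its lowest located minimum at ωB97M-V/def2-TZVP//B3LYP-D3(BJ)/def2-SVP in the gas phase for the 3-fluorophenyl member, 34.7 kcal/mol, is lower than that for the cyclopropyl member, 36.0 kcal/mol. The blind forecast of 2.0 kcal/mol for the gap by which the 3-fluorophenyl member would lie below the other, both barriers taken in electronic energy above the reactant at its lowest located minimum at ωB97M-V/def2-TZVP//B3LYP-D3(BJ)/def2-SVP in the gas phase, came out 0.7 kcal/mol too large, which counts as a hit. How far apart do the two members stand? The barrier in electronic energy above the reactant at its lowest located minimum at ωB97M-V/def2-TZVP//B3LYP-D3(BJ)/def2-SVP in the gas phase of the cyclopropyl member lies 1.3 kcal/mol above that of the 3-fluorophenyl member.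

Now go to each transition state. Where on the path does it sit? The transition state is central in both members. Next you ask about the bond on the changed carbon, C5-S7, then about C8-S7 at the methylene end, and about the charges on the atoms these bonds join. The charges are IAO charges and the bond orders are of Wiberg's kind, in the IAO basis, at B3LYP-D3(BJ)/def2-SVP. For those bonds and atoms, the two members are about the same in the share of its change in bond order that C8-S7 has made, the share of its change in bond order that C5-S7 has made, the charge on C8, the charge on C5 and the charge on S7, all at the transition state.

Where does the step end, once sulfur dioxide and the diene stand apart? It closes with a reaction energy for the 3-fluorophenyl member of 15.9 kcal/mol in electronic energy between the separate, relaxed molecules of the two sides at ωB97M-V/def2-TZVP//B3LYP-D3(BJ)/def2-SVP in the gas phase. Beside it stands a reaction energy for the cyclopropyl member of 16.9 kcal/mol in electronic energy between the separate, relaxed molecules of the two sides at ωB97M-V/def2-TZVP//B3LYP-D3(BJ)/def2-SVP in the gas phase.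

And what about the energies from the level that supplied the geometries? There the barrier in electronic energy above the reactant at its lowest located minimum at B3LYP-D3(BJ)/def2-SVP in the gas phase for the cyclopropyl member, 21.5 kcal/mol, is higher than that for the 3-fluorophenyl member, 19.2 kcal/mol.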